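`FC(F)(F)c1ccc([N:5]=[N+:8]=[N-:4])cc1.C[C:7]#[C:2]Br`

Two bonds have to be made, N5-C7 and N4-C2, and no bond has to be broken outright. In the azide `[N-:4]=[N+:8]=[N:5]c1ccc(C(F)(F)F)cc1`, N5 carries the aromatic ring with its trifluoromethyl group, N8 is the middle nitrogen and N4 the terminal one. In `C[C:7]#[C:2]Br`, C7 carries the methyl group, C2 carries the bromine, and C7-C2 is the triple bond. The new bonds tie N5 to the methyl-bearing carbon and N4 to the bromine-bearing carbon. The product `C[c:7]1[c:2](Br)[n:4][n:8][n:5]1-c1ccc(C(F)(F)F)cc1` is a five-membered ring of three nitrogen atoms and two carbon atoms. N5-N8, N8-N4 and C7-C2 remain in that ring and give up bond order. The saddle point and the minima on both sides were optimised at B3LYP-D3(BJ)/def2-SVP in the gas phase. The two other levels, M06-2X/6-31G(d) and PBE0-D3(BJ)/def2-TZVP, are single points on those geometries. How high is the barrier at the level of the geometry? What does each single point give for this same saddle point? And how far does each of those numbers stand from the first?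

Unless something else is named, an energy here is an electronic energy at B3LYP-D3(BJ)/def2-SVP in the gas phase, and a barrier is counted from the separated molecules. For the optimised structures, the calculation finds a barrier in electronic energy above the separated molecules at B3LYP-D3(BJ)/def2-SVP in the gas phase that comes to 16.2 kcal/mol. The first single point yields a barrier in electronic energy above the separated molecules at M06-2X/6-31G(d)//B3LYP-D3(BJ)/def2-SVP in the gas phase that comes to 20.2 kcal/mol. The second single point comes out with a barrier in electronic energy above the separated molecules at PBE0-D3(BJ)/def2-TZVP//B3LYP-D3(BJ)/def2-SVP in the gas phase that comes to 19.1 kcal/mol.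

The step as a whole also has an energy at each of these levels. From the azide and `CC#CBr` to the ring, the computed result is a -71.5 kcal/mol reaction energy in electronic energy between the separate, relaxed molecules of the two sides at B3LYP-D3(BJ)/def2-SVP in the gas phase. The first single point assigns the step a -77.4 kcal/mol reaction energy in electronic energy between the separate, relaxed molecules of the two sides at M06-2X/6-31G(d)//B3LYP-D3(BJ)/def2-SVP in the gas phase. The second assigns it a -74.9 kcal/mol reaction energy in electronic energy between the separate, relaxed molecules of the two sides at PBE0-D3(BJ)/def2-TZVP//B3LYP-D3(BJ)/def2-SVP in the gas phase.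

That leaves the distance of each single-point barrier from the barrier at the level of the geometry. Set against B3LYP-D3(BJ)/def2-SVP, M06-2X/6-31G(d)//B3LYP-D3(BJ)/def2-SVP raises the barrier, counted from the separated molecules, by 4.0 kcal/mol, both in electronic energy in the gas phase. For the second single point, set against B3LYP-D3(BJ)/def2-SVP, PBE0-D3(BJ)/def2-TZVP//B3LYP-D3(BJ)/def2-SVP raises the barrier, counted from the separated molecules, by 2.9 kcal/mol, both in electronic energy in the gas phase.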